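On seeing the structures, the forecaster pictured two oxygen substituents trading places between neighbouring carbons in a single event. The reactant is `N[O:7][CH2:2][C@@H:6](N)[OH:9]` and the product is `N[O:7][C@@H:6](N)[CH2:2][OH:9]`. Read off the drawings: in the reactant O7, the oxygen of the aminooxy group, is bonded to the methylene carbon C2, and the hydroxyl oxygen O9 is bonded to C6, the carbon that bears the amino group. In the product the two oxygens have swapped carbons. So C6-O9 breaks, C2-O7 breaks, C6-O7 forms and C2-O9 forms, and the four reacting atoms make a ring of four.

Now the reasoning behind the guesses. The forecaster reasoned that a double shift of this kind would force each oxygen to bridge the two carbons with poor overlap, and that much bonding would have to be reorganised at once. It therefore expected a costly step. The forecaster thought the amino group could feed its lone pair into C6 as the bonds there weaken, so the partial bonds at C6 should be the longer ones. The forecaster judged O7 to be the better leaving group but the weaker nucleophile toward C6, while O9 was thought to be a reasonable donor toward C2. To the forecaster these effects would partly cancel. The forecaster also argued that the two sides should lie close in energy, since each would have one oxygen on the primary carbon and one on the amine-bearing carbon. From that it expected a central transition state, with the new bond to C6 expected to be the longer of the two forming bonds.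

Next, the geometry at the saddle point. The calculation gives 2.08 Å for C6-O9 and 1.98 Å for C2-O7 and 2.36 Å for C6-O7 and 1.85 Å for C2-O9 at the transition state. For the two forming bonds side by side: C6-O7 at the transition state, 2.36 Å, is longer than C2-O9, 1.85 Å.

A note to myself on definitions before the bond orders: by bond order is meant the Wiberg bond order in the IAO basis, by charge the IAO charge, at B3LYP-D3(BJ)/def2-SVP on the data set's geometries. On the two breaking bonds, C6-O9 has made 75% of its change in bond order at the transition state, and C2-O7 has made 63% of its change in bond order. On the two forming bonds, C6-O7 has made 12% of its change in bond order, and C2-O9 has made 47% of its change in bond order. At the amine-bearing carbon, at the transition state, C6-O9 is further along than C6-O7. For the whole ring, on average the four forming and breaking bonds stand at 49% of their change in bond order at the transition state. The charges the calculation gives on the two oxygens are -0.54 e on O7 and -0.66 e on O9.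

Now the energies, and the convention for them: the level is B3LYP-D3/TZVP in the gas phase and the energies are given in electronic energy, unless something else is named; a barrier is counted from the reactant as the data set optimised it on its own. The energies are the RGD1 data set's own, at B3LYP-D3/TZVP; the set assigned the saddle point to this reaction with a trained classifier and reports no path followed from it at a DFT level; bond orders and charges are ours, at B3LYP-D3(BJ)/def2-SVP on the data set's geometries. The data set lists this step in the opposite direction: the side told here as the reactant is the one that it lists as the product, and the barrier told here is counted from the data set's own energies of the saddle point and of that side.

For the forward step the calculation gives a 60.1 kcal/mol barrier in electronic energy at B3LYP-D3/TZVP in the gas phase (above the reactant as the data set optimised it on its own). Between the two sides it gives a reaction energy in electronic energy at B3LYP-D3/TZVP in the gas phase (between the molecules of the two sides, each as the data set optimised it on its own) that comes to -0.7 kcal/mol. For the way back it gives a reverse barrier in electronic energy at B3LYP-D3/TZVP in the gas phase (above the product as the data set optimised it on its own) that comes to 60.9 kcal/mol.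

The verdicts, item by item. On the barrier: the blind forecast of 46.0 kcal/mol for the barrier in electronic energy at B3LYP-D3/TZVP in the gas phase (above the reactant as the data set optimised it on its own) came out 14.1 kcal/mol too low. On where the transition state stands: the blind forecast that the transition state would be central holds: this is a central transition state. On the new bond at the amine-bearing carbon: the blind forecast of 2.12 Å for C6-O7 at the transition state came out 0.24 Å too short. On the new bond at the methylene carbon: the forecast of 2.00 Å for C2-O9 came out 0.15 Å too long, which counts as a hit.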